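`CCC(=O)[C:4]1=[CH:9][O:6][C:3]1(C)C`

Student: What changes in the opening of this ring when the propanoyl group on C4 gives way to a 4-acetylphenyl group?

Tutor: Start with the drawings, and read them slowly. The propanoyl member is `CCC(=O)[C:4]1=[CH:9][O:6][C:3]1(C)C>>CCC(=O)[C:4]([CH:9]=[O:6])=[C:3](C)C`, and the 4-acetylphenyl member is `CC(=O)c1ccc([C:4]2=[CH:9][O:6][C:3]2(C)C)cc1>>CC(=O)c1ccc([C:4]([CH:9]=[O:6])=[C:3](C)C)cc1`. Each reactant holds a four-membered ring of three carbons and one oxygen. Two methyl groups sit on C3, a lone hydrogen sits on C9, and the varied group sits on C4. In the propanoyl member a carbonyl carbon is joined to C4. In the 4-acetylphenyl member a carbon of the phenyl ring is joined to C4, with the acetyl group para to that carbon.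

Now compare each reactant with its product. O6-C3 breaks, and it is the one bond lost in the step. C4-C3 rises to a double bond, O6-C9 rises to a double bond, and C9-C4 drops to a single bond. C4 is bonded to C3, so the varied group stands next to an atom that loses a bond.

That leaves several open questions. How high is the barrier for each member? What charge sits at each end of the breaking bond? Where on the path does each transition state lie? Where does each step end?

Take the barrier. The level here is ωB97M-V/def2-TZVP//B3LYP-D3(BJ)/def2-SVP in the gas phase and the kind of energy electronic energy, save where another is named; a barrier is measured from the reactant at its lowest located minimum. In the calculation, going from the propanoyl member to the 4-acetylphenyl member raises the barrier in electronic energy above the reactant at its lowest located minimum at ωB97M-V/def2-TZVP//B3LYP-D3(BJ)/def2-SVP in the gas phase by 4.3 kcal/mol, from 23.5 kcal/mol to 27.8 kcal/mol.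

Next, look inside the transition states. The bond orders are of Wiberg's kind, in the IAO basis and the charges are IAO charges, at B3LYP-D3(BJ)/def2-SVP. The varied group stands next to C3, so begin at that end of the breaking bond. There, the charge on C3 at the transition state of the 4-acetylphenyl member, 0.28 e, is more negative than that at the transition state of the propanoyl member, 0.31 e. At the other end, the charge on O6 at the transition state of the propanoyl member, -0.45 e, and that at the transition state of the 4-acetylphenyl member, -0.45 e, are about the same.

And the place of each saddle point along the path? The transition state of the propanoyl member is late, and the transition state of the 4-acetylphenyl member is central.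

Both products carry an aldehyde group and a new carbon-carbon double bond on the carbon that holds the varied group. Across the whole step, the reaction energy in electronic energy between the reactant and the product, each at its lowest located minimum at ωB97M-V/def2-TZVP//B3LYP-D3(BJ)/def2-SVP in the gas phase for the propanoyl member, -12.9 kcal/mol, is higher than that for the 4-acetylphenyl member, -16.1 kcal/mol.

Set beside the barriers you met above, the barrier in electronic energy above the reactant at its lowest located minimum at B3LYP-D3(BJ)/def2-SVP in the gas phase for the propanoyl member, 19.7 kcal/mol, is lower than that for the 4-acetylphenyl member, 23.9 kcal/mol.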